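In `C/[N:2]=[CH:4]/[CH:7]=[CH:8]\[O:3][C:1](=O)C1OCCO1>>C[N:2](/[CH:4]=[CH:7]\[CH:8]=[O:3])[C:1](=O)C1OCCO1`, the bond to be made is N2-C1 and the bond to be broken is O3-C1. The step drawn here, read from left to right, is a 1,5-shift of an acyl group from oxygen to nitrogen. The reactant `C/[N:2]=[CH:4]/[CH:7]=[CH:8]\[O:3][C:1](=O)C1OCCO1` is an open chain that runs through N2, C4, C7 and C8 to O3. N2 is an imine nitrogen: it bears a methyl group and is doubly bonded to C4. C4, C7 and C8 each carry one hydrogen, and C7 and C8 share a carbon-carbon double bond. O3 is the enol oxygen of an ester whose carbonyl carbon is C1. Besides its carbonyl oxygen, C1 bears a dioxolane ring, a saturated five-membered ring with two oxygens, attached through the ring carbon between them. In the chain, N2-C4 drops to a single bond, C4-C7 rises to a double bond, C7-C8 drops to a single bond and C8-O3 rises to a double bond. The product `C[N:2](/[CH:4]=[CH:7]\[CH:8]=[O:3])[C:1](=O)C1OCCO1` is an amide: N2 now bears the methyl group, C4 and C1, and O3 is the oxygen of an aldehyde at C8. Barriers from the reactant at its lowest located minimum, in electronic energy, in the gas phase, on geometries optimised at B3LYP-D3(BJ)/def2-SVP. 7.4 kcal/mol at B3LYP-D3(BJ)/def2-SVP, 9.4 kcal/mol at B3LYP-D3(BJ)/def2-TZVP: this step's barrier moves by +2.0 kcal/mol between the two. In its class, 146 steps computed alike, the same change comes to +2.0 kcal/mol in the median and to between +0.8 kcal/mol and +2.7 kcal/mol in eight of ten: this step lies inside that span. For a next step computed alike expect the barrier at B3LYP-D3(BJ)/def2-TZVP within 1.2 kcal/mol of its barrier at B3LYP-D3(BJ)/def2-SVP plus the class's median: the sum lay that near in eight of ten or more of the steps counted. If nothing is added, this step's barrier at B3LYP-D3(BJ)/def2-SVP is 2.0 kcal/mol off the one at B3LYP-D3(BJ)/def2-TZVP; adding the median gives 9.4 kcal/mol and leaves 0.0 kcal/mol: within the allowance. This step is not among the 146 steps counted.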